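The bonds that have to be made in `CCC(=O)[N-:2][N+:8](C)=[CH2:5].c1csc([C:7]#[CH:6])c1>>CCC(=O)[N:2]1[N:8](C)[CH2:5][C:7](c2cccs2)=[CH:6]1` are C5-C7 and N2-C6, and no bond is drawn as broken outright. As drawn, from left to right, this step is a 1,3-dipolar cycloaddition of an azomethine imine to an alkyne. The azomethine imine `[CH2:5]=[N+:8](C)[N-:2]C(=O)CC` presents a chain of three atoms, C5, N8 and N2. C5 is a methylene end, joined by a double bond to N8. N8 bears a methyl group and the formal positive charge. N2 bears the formal negative charge and is joined by single bonds to N8 and to the carbonyl carbon of a propanoyl group. The alkyne `[CH:6]#[C:7]c1cccs1` is a terminal one: C6 carries one hydrogen, and C7, at the other end of the triple bond, is joined to a thiophene ring at the ring carbon next to sulfur. The two new bonds pair the ends of these units: the methylene carbon C5 meets the substituted alkyne carbon C7, and the negatively charged nitrogen N2 meets the terminal carbon C6. C5-N8 drops to a single bond, and C7-C6 drops to a double bond. The product `CCC(=O)[N:2]1[CH:6]=[C:7](c2cccs2)[CH2:5][N:8]1C` holds a new five-membered ring of these five atoms, and N2 and N8, neighbours in that ring, carry no formal charge. On geometries from B3LYP-D3(BJ)/def2-SVP throughout: electronic energies in the gas phase, with barriers from the separated molecules. This step's barrier is 7.9 kcal/mol at B3LYP-D3(BJ)/def2-SVP and 11.3 kcal/mol at B3LYP-D3(BJ)/def2-TZVP: it moves by +3.4 kcal/mol. For that change the class's median is +3.3 kcal/mol over 54 steps computed alike; eight of ten lie between +2.9 kcal/mol and +4.3 kcal/mol; this step lies inside that span. For a next step computed alike expect the barrier at B3LYP-D3(BJ)/def2-TZVP within 1.0 kcal/mol of its barrier at B3LYP-D3(BJ)/def2-SVP plus the class's median: eight of ten or more of the counted steps lay inside. This step itself: 7.9 kcal/mol at B3LYP-D3(BJ)/def2-SVP against 11.3 kcal/mol at B3LYP-D3(BJ)/def2-TZVP, 3.4 kcal/mol apart; with the median added 11.2 kcal/mol, 0.1 kcal/mol apart: within the allowance. None of the 54 steps counted is this step.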